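Which groups sit on the reacting atoms? In the ketene `CC(C)(C)[CH:8]=[C:6]=O`, C8 carries a tert-butyl group and one hydrogen, and it is double-bonded to C6, the carbonyl carbon. In the ketene `O=[C:1]=[CH:3]F`, C3 carries a fluorine and one hydrogen, and it is double-bonded to C1, the carbonyl carbon of this molecule. The other side of the step is `CC(C)(C)[C@@H:8]1[C:6](=O)[C@@H:3](F)[C:1]1=O`.

As drawn, from left to right, this step is a [2+2] cycloaddition of two ketenes to a cyclobutane-1,3-dione.

Which bonds are new on the product side? Two bonds form, both between the two ketenes. C8-C1 joins the carbon bearing the tert-butyl group to the carbonyl carbon of the fluoroketene. C6-C3 joins the carbonyl carbon of the tert-butylketene to the carbon bearing fluorine.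

Which bonds are gone? The two carbon-carbon double bonds of the ketenes are lost as double bonds: C8-C6 drops to a single bond, and C3-C1 drops to a single bond.

How are the atoms arranged in the product? C6 and C1 are the two ketone carbons of the ring. C8 and C3 are each bonded to both of them, and both are drawn with a defined configuration.

The geometries come from B3LYP-D3(BJ)/def2-SVP and stay the same at both levels; the energies are electronic, in the gas phase; each reaction energy is taken between the separate, relaxed molecules of the two sides. The reaction energy of this step is -32.1 kcal/mol at B3LYP/def2-SVP, -38.3 kcal/mol at B3LYP-D3(BJ)/def2-SVP, a shift of -6.2 kcal/mol. In this class, with 52 steps counted, the same change of level shifts the reaction energy by -7.3 kcal/mol in the median, by -7.9 kcal/mol to -5.2 kcal/mol in eight of ten; this step is not among those counted; it lies inside that span. With a further step of this class in hand, the class's rule gives that step's reaction energy at B3LYP-D3(BJ)/def2-SVP as the one at B3LYP/def2-SVP less 7.3 kcal/mol, usually to within 2.1 kcal/mol, that span's farthest reach from its median; what the margin covers is the shift's spread among the counted steps, not the error of either level. On this step: -32.1 kcal/mol less 7.3 kcal/mol gives -39.4 kcal/mol, against -38.3 kcal/mol at B3LYP-D3(BJ)/def2-SVP; the two values lie 1.1 kcal/mol apart, inside the margin.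

How often such an estimate holds was counted on some computed cases of the class; for further cases it may hold less often.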